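Two bonds have to break in `CCS[C@@H]1C[C@@H:1]2[CH:2]=[CH:9][C@@:5]1(C(=O)OC)[C:7](=O)[O:6]2>>CCS[C@@H]1C[CH:1]=[CH:2][CH:9]=[C:5]1C(=O)OC.O=[C:7]=[O:6]`, C5-C7 and C1-O6, and none has to be made between atoms that were apart. Count the atoms before trusting that. As drawn, from left to right, this step is a retro-Diels-Alder loss of carbon dioxide from the bicyclic adduct of a 2-pyrone and an alkene. The reactant is drawn as a six-membered carbon ring with a two-atom bridge across it. The bridge is C7, which carries a carbonyl oxygen, and O6, and it spans C5 and C1. C5 also carries the methyl ester group, and the ring carbon next to C5 on the side away from C9 carries the ethylthio group. C2 and C9 share the one double bond of that ring.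

The remaining bonds must answer to the drawing as well. C5-C9 rises to a double bond, C2-C1 rises to a double bond, and C9-C2 drops to a single bond. O6-C7 rises to a double bond, so C7 departs with both its oxygens as carbon dioxide. The other product, `CCS[C@@H]1CC=CC=C1C(=O)OC`, keeps the six-membered carbon ring, the ester group and the ethylthio group.

Energies and bond orders are matters for the calculation. Unless something else is named, an energy here is an electronic energy at B3LYP-D3(BJ)/def2-SVP in the gas phase, and a barrier is counted from the minimum at the reactant end of the path. By bond order is meant the Wiberg bond order in the IAO basis, by charge the IAO charge. Where do C5-C7 and C1-O6 stand, then? 4% into the stretch of the path in which the bonds change, the electronic energy at B3LYP-D3(BJ)/def2-SVP in the gas phase stands at 6.8 kcal/mol above the minimum at the reactant end of the path; C5-C7 is 1.57 Å long (bond order 0.87), C1-O6 is 1.63 Å long (0.80).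

Where does the transition state lie? The transition state comes at 50% of the stretch of the path in which the bonds change. And by the progress of the bonds? Judged by how far the bond changes have come at the transition state, 54% on average (under 40% early, over 60% late), the transition state is central; the per cent of the stretch says where it lies on the way, which is another measure. How high is it? The calculation gives a 28.3 kcal/mol barrier in electronic energy above the minimum at the reactant end of the path at B3LYP-D3(BJ)/def2-SVP in the gas phase. Beside it stands a 35.6 kcal/mol barrier in electronic energy above the minimum at the reactant end of the path at ωB97M-V/def2-TZVP//B3LYP-D3(BJ)/def2-SVP in the gas phase.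

Now back to the atoms: C1 and O6 at one end of the bridge, C5 and C7 at the other. Do C5-C7 and C1-O6 break together, or one after the other? Along the path C1-O6 changes before C5-C7. At which points of the stretch? C1-O6 reaches half of its change at 39% of the stretch of the path in which the bonds change, and C5-C7 reaches half of its change at 56% of that stretch. And at the transition state itself, which of the two has moved further? At the transition state, C5-C7 is less advanced than C1-O6.

What is left of C5-C7 and C1-O6 further along? 96% into the stretch of the path in which the bonds change, the electronic energy at B3LYP-D3(BJ)/def2-SVP in the gas phase stands at 7.3 kcal/mol above the minimum at the reactant end of the path; C5-C7 is 2.37 Å long (bond order 0.08), C1-O6 is 2.43 Å long (0.03). At 96% of that stretch the path is not yet at its end: the energy there lies 23.4 kcal/mol above the minimum at the product end of the path. In the calculation the step has a -16.1 kcal/mol reaction energy in electronic energy between the minima at the two ends of the path at B3LYP-D3(BJ)/def2-SVP in the gas phase.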